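What actually happens, bond by bond, when this triazine meets this alkyne?

Start at the reactant end of the path, with both molecules exactly as drawn: `FC(F)(F)[c:8]1nc[cH:2][n:9][n:1]1.Fc1ccc(C[C:6]#[CH:3])cc1>>Fc1ccc(C[c:6]2[c:8](C(F)(F)F)nc[cH:2][cH:3]2)cc1.[N:9]#[N:1]`. The first partner, `FC(F)(F)[c:8]1nc[cH:2][n:9][n:1]1`, is a six-membered ring with three nitrogen atoms. Walk round it by the labels: C8 carries the trifluoromethyl group and is bonded to N1, N1 is bonded to N9, and N9 is bonded to C2, which carries a hydrogen. From C8 the ring runs on through the third nitrogen and a further ring carbon to C2. The second partner, `[CH:3]#[C:6]Cc1ccc(F)cc1`, is a terminal alkyne. Its triple bond joins C3, which carries a hydrogen, to C6, which carries the methylene link to the fluorophenyl ring.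

Now compare the two sides of the arrow. C8-C6 and C2-C3 are new bonds, while C8-N1 and N9-C2 are lost. The new ring of `Fc1ccc(C[c:6]2[cH:3][cH:2]cn[c:8]2C(F)(F)F)cc1` contains C8, C6, C3 and C2, and N1 and N9 depart as `N#N`.

The step drawn here, read from left to right, is a Diels-Alder reaction of a triazine or pyridazine with an alkyne in which dinitrogen leaves in the same kinetic step. From the saddle point the path followed at this level leads down to the aromatic ring and dinitrogen and passes the bicyclic adduct's geometry without stopping at a minimum.

One convention serves for all that comes: energies are given in electronic energy at B3LYP-D3(BJ)/def2-SVP in the gas phase and a barrier is counted from the complex of the two partners, unless something else is named; by bond order is meant the Wiberg bond order in the IAO basis, by charge the IAO charge.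

Where on the way does the transition state lie? The transition state lies at 15% of the stretch of the path in which the bonds change. Take C8-C6 and C2-C3 at that place, and beside them C8-N1 and N9-C2: once 15% of the stretch of the path in which the bonds change lies behind, the electronic energy at B3LYP-D3(BJ)/def2-SVP in the gas phase has come to 23.8 kcal/mol above the complex of the two partners; C8-C6 measures 2.37 Å (bond order 0.27), C2-C3 measures 2.07 Å (0.40), C8-N1 measures 1.37 Å (1.26), N9-C2 measures 1.38 Å (1.24). The climb comes out as a 23.8 kcal/mol barrier at B3LYP-D3(BJ)/def2-SVP in the gas phase, in electronic energy, above the complex of the two partners, and beside it stands a 27.0 kcal/mol barrier at ωB97M-V/def2-TZVP//B3LYP-D3(BJ)/def2-SVP in the gas phase, in electronic energy, above the complex of the two partners.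

How far have the four bonds come at this saddle point? At the transition state the four forming and breaking bonds stand, on average, at 19% of their change in bond order; under 40% counts as early and over 60% as late, so it is early; the per cent of the stretch measures something else, the place on the way.

Do the bonds change together, or one after the other? Along the path C8-N1 lags behind C8-C6, and along the path C2-C3 changes before N9-C2. Of the pair that breaks, along the path N9-C2 and C8-N1 change together. The path runs in two stages through a single transition state, with no minimum between them.

Now look at N1 and N9, the two atoms that depart, and at their links to C8 and C2, with the new ring bonds at C6 and C3 beside them: once 98% of the stretch of the path in which the bonds change lies behind, the electronic energy at B3LYP-D3(BJ)/def2-SVP in the gas phase has come to 65.9 kcal/mol below the complex of the two partners; C8-C6 measures 1.42 Å (bond order 1.28), C2-C3 measures 1.41 Å (1.37), C8-N1 measures 2.25 Å (0.10), N9-C2 measures 2.32 Å (0.09).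

The path goes on beyond the point at 98% of that stretch: the energy there is still 33.6 kcal/mol above the minimum at the product end of the path. For the step as a whole, the calculation arrives at a reaction energy of -99.5 kcal/mol at B3LYP-D3(BJ)/def2-SVP in the gas phase, in electronic energy, between the minima at the two ends of the path.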